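Student: How close can somebody come to the saddle point of this rearrangement from the drawings alone, and where did the estimate land once the calculation was done?

Let us begin with what the forecaster could see. It had the reactant `CO[C:9]([O:3][C@@H:7](C(C)(C)C)[CH:6]=[CH2:1])=[CH2:5]` and the product `CO[C:9](=[O:3])[CH2:5][CH2:1]/[CH:6]=[CH:7]/C(C)(C)C`, the list of the bonds that change, the method, and the information that the six reacting atoms form a boat-shaped ring at the transition state. It saw no energy, no length, no bond order and no charge from the calculation.

Read the drawings yourself before we go on. O3 links C9 and C7. C9 also carries a methoxy group and a double bond to the methylene carbon C5. C7 carries the tert-butyl group and is joined to C6, which has a double bond to the terminal carbon C1. In the product the C5-C1 bond forms and the O3-C7 bond breaks. C9-O3 rises to a double bond, which gives the ester group, and C7-C6 rises to a double bond as well. C5-C9 drops to a single bond, and C6-C1 drops to a single bond. The atoms C5, C9, O3, C7, C6 and C1 make up the ring of six.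

Now the reasoning. The forecaster reasoned that the methoxy group on C9 should feed electron density into the growing carbonyl group and should ease the loosening of O3-C7, so that a rearrangement of this kind would be easier than that of a plain allyl vinyl ether. It thought that the tert-butyl group next to the breaking bond would be uncomfortable in a boat, and it argued that the boat should therefore cost more than a chair would. From these two considerations the forecaster inferred its value for the barrier. For the geometry the forecaster pictured a somewhat dissociative process, in which the carbon-oxygen bond would already be stretched while the new carbon-carbon bond would still be long. It judged that one bond partly broken and the other only starting to form should place the transition state, overall, in a central position.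

Then comes the calculation, and the geometry is the natural place to start. The breaking bond starts from O3-C7 at 1.43 Å at the reactant end of the path, and the optimised saddle point has O3-C7 at 1.91 Å at the transition state. On this distance, the forecast of 1.95 Å for O3-C7 was 0.04 Å too long, which counts as a hit. The other end of the ring is where the new bond has to close. There the same structure shows C5-C1 at 2.59 Å, to be set beside C5-C1 at 1.54 Å at the product end of the path. The blind forecast of 2.25 Å for C5-C1 at the transition state was 0.34 Å too short.

Lengths alone do not tell how far each bond has come, and for that we need a measure; the charges are IAO charges and the bond orders are of Wiberg's kind, in the IAO basis, at B3LYP-D3(BJ)/def2-SVP. At the saddle point the analysis yields a bond order of 0.44 for O3-C7 at the transition state and a bond order of 0.22 for C5-C1. Expressed as progress, O3-C7 has made 52% of its change in bond order, whereas C5-C1 has made 22% of its change in bond order. Over both bonds, on average the two forming and breaking bonds stand at 37% of their change in bond order. As to where the saddle point lies along the way, the blind forecast that the transition state would be central does not hold: the transition state is early.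

What remains is the height of the climb. A word on the convention is needed here: unless something else is named, an energy here is an electronic energy with zero-point energy at ωB97M-V/def2-TZVP on geometries from B3LYP-D3(BJ)/def2-SVP in the gas phase, and a barrier is counted from the minimum at the reactant end of the path. For the boat path the calculation finds a 25.1 kcal/mol barrier in electronic energy with zero-point energy above the minimum at the reactant end of the path at ωB97M-V/def2-TZVP//B3LYP-D3(BJ)/def2-SVP in the gas phase. Against this value, the blind forecast of 29.0 kcal/mol for the barrier in electronic energy with zero-point energy above the minimum at the reactant end of the path at ωB97M-V/def2-TZVP//B3LYP-D3(BJ)/def2-SVP in the gas phase was 3.9 kcal/mol too high.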